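The reactant `C[C:9](C)=[C:3](N)[O:5][C:1](C)(C)[CH3:4]` is an ether whose oxygen O5 joins two different carbons. On one side stands C3, which carries an amino group and is drawn with a double bond to C9; C9 in turn bears two methyl groups. On the other side stands C1, a carbon with three methyl arms, one of which is C4 with the hydrogen H4. The products are the alkene `[CH2:4]=[C:1](C)C` and the amide `C[CH:9](C)[C:3](N)=[O:5]`. To get there, C1-O5 breaks, C4-H4 breaks and C9-H4 forms. In the drawn structures C1-C4 rises to a double bond, C3-O5 rises to a double bond, and C3-C9 drops to a single bond. The reacting atoms C9, C3, O5, C1, C4 and H4 form a ring of six atoms at the transition state.

What would one expect from these structures alone? The forecaster reasoned that C1 could take up cation-like character as the oxygen leaves, supported by its three alkyl arms. It reasoned that the oxygen end should tolerate negative charge, since the amino group on C3 was thought to feed electron density into that side; that reason is mistaken, as such donation makes a negative charge there less stable. From this the forecaster concluded that the carbon-oxygen bond would stretch before the hydrogen moves, and that the path would run in two stages over one barrier. The forecaster argued that a gain of an amide carbonyl and a free alkene should pull the transition state away from the product side, while the hydrogen transfer between two carbons in the ring should hold it back from the reactant side, so that its place would be central. For the height, the forecaster assumed that such cleavages of a tertiary alkyl group should be costly, and that the amino group would take some of the cost away.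

Two conventions are needed for following the path. For the energies, barriers are counted from the minimum at the reactant end of the path; unless something else is named they are given in electronic energy, in the gas phase, at B3LYP-D3(BJ)/def2-SVP. For the bonds, bond orders are Wiberg bond orders in the IAO basis and charges are IAO charges.

The place to look at the start of the stretch is the ring itself: how close H4 stands to C9, and how long the ether bond at C1 is. In the calculation, at 1% of the stretch of the path in which the bonds change the electronic energy at B3LYP-D3(BJ)/def2-SVP in the gas phase is 12.5 kcal/mol above the minimum at the reactant end of the path, with C9-H4 at 2.08 Å (bond order 0.03), C4-H4 at 1.10 Å (0.92), C1-O5 at 1.59 Å (0.80).

Next to look at is the top of the profile, with the same three bonds and with H4 between its two carbons. There, at 50% of that stretch the energy is 29.0 kcal/mol, with C9-H4 at 1.60 Å (bond order 0.26), C4-H4 at 1.25 Å (0.61), C1-O5 at 2.14 Å (0.28). Where does this point lie among the bond changes? The blind forecast that the transition state would be central holds: judged by how far the bond changes have come, the transition state is central.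

The height of the climb comes out as a barrier of 29.0 kcal/mol in electronic energy above the minimum at the reactant end of the path at B3LYP-D3(BJ)/def2-SVP in the gas phase. On the same geometries, the second level yields a barrier of 36.2 kcal/mol in electronic energy above the minimum at the reactant end of the path at ωB97M-V/def2-TZVP//B3LYP-D3(BJ)/def2-SVP in the gas phase. As to the height, the blind forecast of 37.0 kcal/mol for the barrier in electronic energy above the minimum at the reactant end of the path at B3LYP-D3(BJ)/def2-SVP in the gas phase lies 8.0 kcal/mol over the calculated value.

Do the bonds change in separate phases or not? The blind forecast that the path would run in two stages does not hold: along the path the bonds change in one stage. On the sequence of the ether bond and the bond from C4 to hydrogen, the forecast that C1-O5 would change before C4-H4 along the path has the numbers leaning in its favour: they put C1-O5 ahead, though not by enough on every measure for a firm call.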